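The bonds to be made and broken are read from the reaction as drawn: `C[C:6](/[CH:8]=[C:1](/c1ccc([N+](=O)[O-])cc1)[CH:5]=[CH2:9])=[C:2]=O>>C[C:6]1=[CH:8][C:1](c2ccc([N+](=O)[O-])cc2)=[CH:5][CH2:9][C:2]1=O`. As drawn, from left to right, this step is a six-electron ring closure of a dienylketene to a cyclohexa-2,4-dienone. One new bond has to be made, C2-C9, and no bond between two labelled atoms is lost outright; the five other changes are changes of bond order along the chain. The reactant is an open chain of six labelled carbons, running C2, C6, C8, C1, C5, C9. C2 is the ketene carbon that carries the oxygen through a double bond and is doubly bonded to C6 as well. C6 bears a methyl group and is joined by a single bond to C8, which bears one hydrogen. C8 is doubly bonded to C1. C1 carries the para-nitrophenyl group and is joined by a single bond to C5, which bears one hydrogen. C5 is doubly bonded to C9, the methylene end of the chain, with two hydrogens and no other substituent. The two carbon ends that must meet are therefore C2 and C9. No hydrogen moves: each labelled carbon keeps the hydrogens it has. C2-C9 forms and closes the ring. C2-C6 drops to a single bond, C8-C1 drops to a single bond and C5-C9 drops to a single bond. C6-C8 rises to a double bond and C1-C5 rises to a double bond. New in the product is a ring of six carbons: C2 is now a ketone carbon with C9 as its neighbour, and C9 is a saturated ring methylene. The methyl group on C6 and the para-nitrophenyl group on C1 are now substituents on the ring. Electronic energies in the gas phase, barriers from the minimum at the reactant end of the path; both levels on geometries from B3LYP-D3(BJ)/def2-SVP. Between B3LYP-D3(BJ)/def2-SVP and B3LYP-D3(BJ)/def2-TZVP this step's barrier moves by +1.0 kcal/mol: from 6.4 kcal/mol to 7.4 kcal/mol. That move has a median of +1.0 kcal/mol in its class (44 steps computed alike) and runs from +0.9 kcal/mol to +1.2 kcal/mol in eight of ten: this step lies inside that span. Add the class's median to a barrier at B3LYP-D3(BJ)/def2-SVP: in eight of ten or more of these steps the sum lay within 0.2 kcal/mol of the barrier at B3LYP-D3(BJ)/def2-TZVP; on a next step of the class allow for as much. For this step the sum is 7.4 kcal/mol and the barrier at B3LYP-D3(BJ)/def2-TZVP 7.4 kcal/mol: 0.0 kcal/mol apart, within the allowance.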